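`O=[c:1]1[o:7][c:3](-c2ccccc2)[n:5][n:4]1C(F)F`

Let us begin with what the drawing gives us. The phenyl group sits on C3, the difluoromethyl group sits on N4, and C1 carries the exocyclic oxygen of the carbonyl. C1, O7, C3, N5 and N4 make up a five-membered ring. Here is the step on the board: `O=[c:1]1[o:7][c:3](-c2ccccc2)[n:5][n:4]1C(F)F>>O=[C:1]=[O:7].FC(F)[N-:4][N+:5]#[C:3]c1ccccc1`. As drawn, from left to right, this step is a loss of carbon dioxide from a 1,3,4-oxadiazol-2(3H)-one to a nitrile imine. Two ring bonds break, C3-O7 and N4-C1. C1 and O7 leave with the carbonyl oxygen as carbon dioxide, and C3, N5 and N4 stay joined in the nitrile imine.

From the structures one would expect the fragmentation to be clearly uphill in electronic energy, and that should push the transition state late. One would expect C3-O7 to lengthen first, with O7 starting to become an oxygen of the leaving carbon dioxide. Stretching C3-O7 should let C3-N5 tighten toward the triple bond of the nitrile imine. The forecaster reasoned that N4-C1 should lag as an amide-like bond steadied by the lone pair on nitrogen. The forecaster mistakenly thought that the difluoromethyl group would make N4 less willing to depart, when in fact this electron-withdrawing group steadies the negative charge that N4 takes on as it leaves C1. The forecaster expected N4-C1 to give way only after C3-O7 was largely gone, so the path should run in two stages. The forecaster expected a high barrier.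

Now we go to the calculation. Energies are given in electronic energy at B3LYP-D3(BJ)/def2-SVP in the gas phase, unless something else is named, and a barrier is counted from the minimum at the reactant end of the path. By bond order is meant the Wiberg bond order in the IAO basis, by charge the IAO charge.

We keep our eyes on C3-O7 and N4-C1, and at 51% of the stretch of the path in which the bonds change the electronic energy at B3LYP-D3(BJ)/def2-SVP in the gas phase is 49.8 kcal/mol above the minimum at the reactant end of the path, with C3-O7 at 2.37 Å (bond order 0.15), N4-C1 at 1.67 Å (0.62). Where does the transition state lie? The transition state comes at 53% of the stretch of the path in which the bonds change. As to its character, the blind forecast that the transition state would be late holds: judged by how far the bond changes have come at the transition state, 68% on average (under 40% early, over 60% late), the transition state is late; the per cent of the stretch says where it lies on the way, which is another measure.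

Do C3-O7 and N4-C1 change together or one after the other? The blind forecast that C3-O7 would change before N4-C1 along the path holds: along the path N4-C1 lags behind C3-O7. C3-O7 is half changed at 27% of the stretch of the path in which the bonds change, and N4-C1 is half changed at 55% of that stretch. On the shape of the path, the blind forecast that the path would run in two stages does not hold: along the path the bonds change in one stage.

How high is the climb? We find a barrier in electronic energy above the minimum at the reactant end of the path at ωB97M-V/def2-TZVP//B3LYP-D3(BJ)/def2-SVP in the gas phase that comes to 54.6 kcal/mol. Beside it stands a barrier in electronic energy above the minimum at the reactant end of the path at B3LYP-D3(BJ)/def2-SVP in the gas phase that comes to 49.8 kcal/mol. The blind forecast of 40.0 kcal/mol for the barrier in electronic energy above the minimum at the reactant end of the path at B3LYP-D3(BJ)/def2-SVP in the gas phase lies 9.8 kcal/mol under the calculated value.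

We return to C3-O7 and N4-C1, and at 98% of the stretch of the path in which the bonds change the electronic energy at B3LYP-D3(BJ)/def2-SVP in the gas phase is 41.9 kcal/mol above the minimum at the reactant end of the path, with C3-O7 at 2.87 Å (bond order 0.01), N4-C1 at 2.26 Å (0.12). The point at 98% of that stretch is not the path's end: its energy stands 7.7 kcal/mol above the minimum at the product end of the path. The calculation gives a reaction energy in electronic energy between the minima at the two ends of the path at B3LYP-D3(BJ)/def2-SVP in the gas phase that comes to 34.2 kcal/mol.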